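`N#Cc1ccc([N:7]=[N+:4]=[N-:9])cc1.C1[CH:3]=[CH:5]1>>N#Cc1ccc([N:7]2[N:4]=[N:9][C@@H:5]3C[C@H:3]23)cc1`

`CC(C)(C)[N:7]=[N+:4]=[N-:9].C1[CH:3]=[CH:5]1>>CC(C)(C)[N:7]1[N:4]=[N:9][C@@H:5]2C[C@H:3]12`

Read from left to right, both reactions drawn here are of one class: each is a 1,3-dipolar cycloaddition of an azide to an alkene.

The single change between the two structures is the group on N7, an atom that gains a bond in the reaction: a benzene ring with a cyano group para to N7 in the 4-cyanophenyl member, and a carbon bearing three methyl groups in the tert-butyl member. Each azide is a chain of three nitrogens. N7 carries the group, N4 in the middle has a formal positive charge, and N9 at the end has a formal negative charge. The partner in both members is cyclopropene, a ring of three carbons in which C3 and C5 share the double bond and a methylene carbon closes the ring. In both members, the N7-C3 bond forms and the N9-C5 bond forms. N7-N4 drops to a single bond, and C3-C5 drops to a single bond. N4-N9 is drawn double on both sides of the arrow, and no bond breaks outright. Each product has a five-membered ring of N7, N4, N9, C5 and C3, fused along C3-C5 to the three-membered ring of the former cyclopropene, and its group remains on N7.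

Either member's barrier starts from the separated molecules; the geometries come from the gas phase for both media; electronic energy and the level B3LYP-D3(BJ)/def2-SVP apply to every barrier here; which barrier is the lower is said only for gaps over 1.0 kcal/mol. For the 4-cyanophenyl member the barrier in the gas phase is 8.2 kcal/mol, for the tert-butyl member it is 9.4 kcal/mol: the 4-cyanophenyl member has the lower barrier, by 1.2 kcal/mol. The 4-cyanophenyl member's barrier stands at 9.1 kcal/mol and the tert-butyl member's at 10.2 kcal/mol in a conductor-like polarizable continuum model of acetonitrile, a gap of 1.1 kcal/mol with the 4-cyanophenyl member as the lower. Going from the gas phase to the conductor-like model of acetonitrile, the barrier of the 4-cyanophenyl member moves by +0.9 kcal/mol, that of the tert-butyl member by +0.8 kcal/mol: the gap (the tert-butyl member's barrier less the 4-cyanophenyl member's) goes from +1.2 kcal/mol to +1.1 kcal/mol and so moves by 0.1 kcal/mol. For the 490 pairs counted in this class, which 505 reactions make up, a single barrier moves by a median of 1.4 kcal/mol, the gap of a pair by a median of 0.5 kcal/mol, signs left aside; eight of ten gaps stay within 1.1 kcal/mol; among the 278 pairs with a called gap in the gas phase the order is the same in the conductor-like model of acetonitrile for 228, the other way round for none and too close to call for 50; this pair is one of those counted. When a further pair of the class is taken up, the gap in the conductor-like model of acetonitrile is usually found within 1.1 kcal/mol of the gap in the gas phase; a barrier by itself moves by 1.4 kcal/mol in the median, at least twice as far as a gap (0.5 kcal/mol); how true the continuum model is lies outside these numbers. For this pair the gap's move is 0.1 kcal/mol: within the 1.1 kcal/mol that covers eight cases of ten; the order of the two holds, with the 4-cyanophenyl member the lower in the gas phase as in the conductor-like model of acetonitrile.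

How often such an estimate holds was counted on some computed cases of the class; for further cases it may hold less often.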